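Student: Which of the two new bonds is the shorter one at the transition state of this reaction?

Tutor: Let us read the drawing before any number comes in. The reaction as drawn is `c1(-c2ccnc([C:9]#[CH:6])c2)csc(n1)Nc1cccc(c1)C.[N+:4](=[N:3]C1CCCCC1)=[N-:8]>>c1cc(C)cc(Nc2scc(-c3cc(-[c:9]4[cH:6][n:3]([n:4][n:8]4)C4CCCCC4)ncc3)n2)c1`. In kind, the step is a cycloaddition of an azide to a terminal alkyne that gives the 1,4-triazole. In the substrate, C6 carries a hydrogen and is triple-bonded to C9, and C9 is attached to a ring carbon next to the ring nitrogen. In the cyclohexyl azide, N3 bears the cyclohexyl ring, N4 is the central nitrogen and N8 is the terminal one. Between the two partners, C6-N3 and C9-N8 form. The product carries a five-membered triazole ring. C6 keeps its hydrogen and N3 its cyclohexyl ring. In the product, C6-C9, N3-N4 and N4-N8 are ring bonds. The origin of both energies and geometries is a neural network potential, OrbMol v2. The potential imitates ωB97M-V/def2-TZVPD. Energies and geometries both carry a correction from a small network taught on related steps at the potential's target DFT level.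

So look at the two contacts. Does C6, the carbon with only a hydrogen on it, stand closer to its nitrogen than C9, the carbon with the ring on it, stands to N8? C6-N3 at the transition state, 2.12 Å, is shorter than C9-N8, 2.18 Å. The triazole ring has C6-N3 measuring 1.35 Å in the path's last minimum and a C9-N8 distance of 1.36 Å at the path's product end.

Lengths are one measure, and bond orders are another. Bond orders (Wiberg) and charges come from GFN2-xTB. What do the two new bonds carry at the transition state? The calculation shows C6-N3 with a bond order of 0.26 at the saddle and C9-N8 with a bond order of 0.25. And the bonds inside the partners? Here we find C6-C9 with a bond order of 2.54, N3-N4 with a bond order of 1.48 and N4-N8 with a bond order of 2.08.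

Now the energy: how high does the barrier lie, and where does the step finish? Counting starts at the complex of the two partners, in gas-phase electronic energy. The calculation shows a barrier that comes to 29.1 kcal/mol. The step as a whole carries an energy of reaction of -69.1 kcal/mol between the path's two minima. A single conformer and arrangement of the partners was followed, and a lower one is not ruled out.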